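`[BH3-:1][NH3+:5].C[C:6](c1cccc(C(F)(F)F)c1)=[O:9]`

Take the bonds that have to be made and broken: H1-C6 forms, H5-O9 forms, B1-H1 breaks, H5-N5 breaks, and C6-O9 drops to a single bond. You can follow the two hydrogens on the drawing: H1 travels from B1 to C6, and H5 travels from N5 to O9. The two molecules you start with are `[BH3-][NH3+]` and `CC(=O)c1cccc(C(F)(F)F)c1`, and the two you end with are `BN` and `C[C@H](O)c1cccc(C(F)(F)F)c1`.

The step drawn here, read from left to right, is a transfer of two hydrogens from an amine borane to a carbonyl group.

What is open here? How high is the saddle point between these two ends? And when you say "the barrier", which number do you mean, and counted from where? Let us settle the convention before we quote anything. Unless something else is named, an energy here is an electronic energy at ωB97M-V/def2-TZVP on geometries from B3LYP-D3(BJ)/def2-SVP in the gas phase, and a barrier is counted from the separated molecules.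

Start with the bare electronic energy. For this step the calculation gives a barrier of 7.8 kcal/mol in electronic energy above the separated molecules at ωB97M-V/def2-TZVP//B3LYP-D3(BJ)/def2-SVP in the gas phase. Now add the zero-point energy. Where does that leave you? The saddle point now stands at a barrier of 6.6 kcal/mol in electronic energy with zero-point energy above the separated molecules at ωB97M-V/def2-TZVP//B3LYP-D3(BJ)/def2-SVP in the gas phase.

What about enthalpy? The enthalpy of activation is the difference in enthalpy between the transition state and the starting molecules. Here the step has a barrier of 5.8 kcal/mol in enthalpy above the separated molecules at ωB97M-V/def2-TZVP//B3LYP-D3(BJ)/def2-SVP in the gas phase.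

Free energy comes next, and you meet a barrier of 17.3 kcal/mol in free energy (harmonic, 1 atm) above the separated molecules at ωB97M-V/def2-TZVP//B3LYP-D3(BJ)/def2-SVP in the gas phase. Turn to the treatment of the low modes, and the step shows a barrier of 18.3 kcal/mol in free energy (low modes after Grimme, 1 atm) above the separated molecules at ωB97M-V/def2-TZVP//B3LYP-D3(BJ)/def2-SVP in the gas phase. What does the standard state do? With the harmonic treatment you now have a barrier of 15.4 kcal/mol in free energy (harmonic, 1 M) above the separated molecules at ωB97M-V/def2-TZVP//B3LYP-D3(BJ)/def2-SVP in the gas phase. With the low modes handled as before, the same step carries a barrier of 16.5 kcal/mol in free energy (low modes after Grimme, 1 M) above the separated molecules at ωB97M-V/def2-TZVP//B3LYP-D3(BJ)/def2-SVP in the gas phase.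

So far you have counted from the separated molecules. Now move the zero to the complex of the two partners, and you find a barrier of 17.5 kcal/mol in electronic energy above the complex of the two partners at ωB97M-V/def2-TZVP//B3LYP-D3(BJ)/def2-SVP in the gas phase. Do the same for the harmonic free energy and the step stands at a barrier of 17.5 kcal/mol in free energy (harmonic, 1 M) above the complex of the two partners at ωB97M-V/def2-TZVP//B3LYP-D3(BJ)/def2-SVP in the gas phase.

How far apart do the two zeros lie? Counted from the complex of the two partners the barrier in electronic energy at B3LYP-D3(BJ)/def2-SVP in the gas phase is 12.5 kcal/mol higher than counted from the separated molecules. Keep basis-set superposition in mind: with a double-zeta basis, partners that sit close use each other's basis functions, so the complex and the saddle point both come out a few kcal/mol too low relative to the separated molecules.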